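I start with the drawing: `COC(=O)[C@@:1]12[C@@H](C)[C@H](CO)[C@@H:6]([CH:4]=[CH:9]1)[O:3][C:5]2=O>>COC(=O)[C:1]1=[CH:9][CH:4]=[CH:6][C@@H](CO)[C@@H]1C.O=[C:5]=[O:3]`. The ester group sits on C1. C1 also holds C5, a carbonyl carbon, and C5 reaches through O3 to C6. Next to C1 stands a carbon with a methyl group. Next to C6 stands a carbon with a hydroxymethyl group. C4 and C9 carry one hydrogen each and share the double bond.

I commit to the bond changes. C1-C5 breaks. C6-O3 breaks. C1-C9 rises to a double bond, and so does C4-C6. C9-C4 drops to a single bond. O3-C5 rises to a double bond. The ring that stays behind has six carbons.

The step drawn here, read from left to right, is a retro-Diels-Alder loss of carbon dioxide from the bicyclic adduct of a 2-pyrone and an alkene.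

Now my questions. How high is the saddle point? How does its height move from one kind of energy to the next? From where do I count it? Where does the step end?

Energies are given in electronic energy at ωB97M-V/def2-TZVP//B3LYP-D3(BJ)/def2-SVP in the gas phase, unless something else is named, and a barrier is counted from the reactant at its lowest located minimum.

I begin at the bottom of the ladder. The step faces a barrier in electronic energy above the reactant at its lowest located minimum at ωB97M-V/def2-TZVP//B3LYP-D3(BJ)/def2-SVP in the gas phase that comes to 36.2 kcal/mol.

Next I write down a barrier in electronic energy with zero-point energy above the reactant at its lowest located minimum at ωB97M-V/def2-TZVP//B3LYP-D3(BJ)/def2-SVP in the gas phase that comes to 33.8 kcal/mol.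

The enthalpy of activation is the heat content of the saddle point minus that of the reactant. The calculation yields a barrier in enthalpy above the reactant at its lowest located minimum at ωB97M-V/def2-TZVP//B3LYP-D3(BJ)/def2-SVP in the gas phase that comes to 34.1 kcal/mol.

After that I note a barrier in free energy (harmonic, 1 atm) above the reactant at its lowest located minimum at ωB97M-V/def2-TZVP//B3LYP-D3(BJ)/def2-SVP in the gas phase that comes to 33.6 kcal/mol.

Then the step carries a barrier in free energy (low modes after Grimme, 1 atm) above the reactant at its lowest located minimum at ωB97M-V/def2-TZVP//B3LYP-D3(BJ)/def2-SVP in the gas phase that comes to 33.5 kcal/mol.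

The last switch comes now. Here I note a barrier in free energy (harmonic, 1 M) above the reactant at its lowest located minimum at ωB97M-V/def2-TZVP//B3LYP-D3(BJ)/def2-SVP in the gas phase that comes to 33.6 kcal/mol. Beside it I place a barrier in free energy (low modes after Grimme, 1 M) above the reactant at its lowest located minimum at ωB97M-V/def2-TZVP//B3LYP-D3(BJ)/def2-SVP in the gas phase that comes to 33.5 kcal/mol.

Now the zero. The reactant here is one molecule. The minimum at the reactant end of the path is a starting point of its own. From it I take a barrier in electronic energy above the minimum at the reactant end of the path at ωB97M-V/def2-TZVP//B3LYP-D3(BJ)/def2-SVP in the gas phase that comes to 36.2 kcal/mol.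

Last question: where does the step lead? The path shows a -15.7 kcal/mol reaction energy in electronic energy between the minima at the two ends of the path at B3LYP-D3(BJ)/def2-SVP in the gas phase. It also shows a -11.4 kcal/mol reaction energy in electronic energy between the minima at the two ends of the path at ωB97M-V/def2-TZVP//B3LYP-D3(BJ)/def2-SVP in the gas phase.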